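Which groups sit at the reacting atoms in `COC[CH2:3][S:5][S@:6](C)=[O:7]>>COC[CH:3]=[S:5].C[S:6][OH:7]`? C3 is a methylene carbon: it carries H3, a second hydrogen, the methoxymethyl group and S5. S5 links C3 to S6. S6 is a stereocentre as drawn, with a methyl group and a double bond to O7.

The step drawn here, read from left to right, is a syn elimination of a thiosulfinate over five centres, giving a thiocarbonyl compound and a sulfenic acid.

Which bonds change between these atoms? H3-C3 breaks, S5-S6 breaks and H3-O7 forms. At the saddle point C3, S5, S6, O7 and H3 form a ring of five atoms.

What is new in the products? C3-S5 rises to a double bond in the thiocarbonyl compound `COC[CH:3]=[S:5]`, where C3 now bears one hydrogen. S6-O7 drops to a single bond in the sulfenic acid `C[S:6][OH:7]`, where O7 now bears the former H3.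

In this class one molecule passes through the saddle point; its barriers here are measured from the reactant at its lowest located minimum, at B3LYP-D3(BJ)/def2-SVP, on that level's own geometries and harmonic frequencies, the gas ideal at 1 atm, 298.15 K. Zero-point energy, thermal enthalpy and entropy all change on the way up; the first two changes, and minus the temperature times the third, make the electronic barrier a free energy of activation.

The electronic barrier of this step, 19.8 kcal/mol, becomes 15.0 kcal/mol in free energy: the correction amounts to -4.8 kcal/mol. The entropy term alone comes to -0.7 kcal/mol: a single molecule keeps its translation and nearly all its rotation on the way to the saddle point.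

96 steps counted for the class: a median correction of -3.2 kcal/mol, four in five between -4.1 kcal/mol and -2.8 kcal/mol; this step's correction lies under that range. With 3.2 kcal/mol taken off, the electronic barrier met the barrier in free energy within 0.9 kcal/mol in at least four of five counted steps; the same serves for a further step of the class. Tried on this step: 19.8 kcal/mol with 3.2 kcal/mol taken off comes to 16.6 kcal/mol; the calculation gives 15.0 kcal/mol: 1.6 kcal/mol off, outside the margin.

How often such an estimate holds was counted on some computed cases of the class; for further cases it may hold less often.

The def2-SVP basis is too small for the bonds of oxidised sulfur. B3LYP-D3(BJ)/def2-SVP puts this step's electronic barrier too low: on the same geometries ωB97M-V/def2-TZVP gives 29.1 kcal/mol.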